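`CCO[C@@:2](C)([CH2:3][CH:1]=[CH2:7])[CH:6]=[CH2:8]`

The ring in which the bonds change holds six atoms at the saddle point, C7, C1, C3, C2, C6 and C8, and it belongs to the step `CCO[C@@:2](C)([CH2:3][CH:1]=[CH2:7])[CH:6]=[CH2:8]>>CCO/[C:2](C)=[CH:6]\[CH2:8][CH2:7][CH:1]=[CH2:3]`. At the saddle point this ring has the shape of a boat. The step drawn here, read from left to right, is a Cope rearrangement.

In the reactant, C2 carries an ethoxy group, a methyl group, a vinyl group made of C6 and C8, and the methylene carbon C3. C3 is bonded in turn to C1, and C1 is doubly bonded to C7. The two alkene ends C7 and C8 become bonded: C7-C8 forms, and C3-C2 breaks. The double bonds move accordingly. C7-C1 drops to a single bond and C1-C3 rises to a double bond, while C6-C8 drops to a single bond and C2-C6 rises to a double bond. The ethoxy and methyl groups stay on C2, and the new chain ends in the methylene carbon C3.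

The saddle point and the minima on both sides were optimised at B3LYP-D3(BJ)/def2-SVP in gas phase, and every other level named here is a single point on these structures. How high is the barrier of this saddle point? How far does that number differ from one level to another, with the structures held as they are? What does the dispersion term contribute? Unless something else is named, barriers are counted from the reactant at its lowest located minimum and given in electronic energy, in the gas phase, at B3LYP-D3(BJ)/def2-SVP.

Four other levels are taken in turn, the shifts ahead of the barriers themselves. The dispersion term is the first change to look at: at B3LYP-D3(BJ)/def2-SVP, in electronic energy, the D3(BJ) dispersion term lowers the barrier, counted from the reactant at its lowest located minimum, by 2.4 kcal/mol. Next the basis set changes and the functional stays: going from B3LYP-D3(BJ)/def2-SVP to B3LYP-D3(BJ)/6-31G(d)//B3LYP-D3(BJ)/def2-SVP, in electronic energy in the gas phase, moves the barrier, counted from the reactant at its lowest located minimum, by 0.7 kcal/mol: the two values count as about the same. The third change exchanges the functional and keeps the basis set: going from B3LYP-D3(BJ)/def2-SVP to PBE0-D3(BJ)/def2-SVP//B3LYP-D3(BJ)/def2-SVP, in electronic energy in the gas phase, raises the barrier, counted from the reactant at its lowest located minimum, by 3.2 kcal/mol. The fourth exchanges the functional and the basis set at once: going from B3LYP-D3(BJ)/def2-SVP to PBE0-D3(BJ)/def2-TZVP//B3LYP-D3(BJ)/def2-SVP, in electronic energy in the gas phase, raises the barrier, counted from the reactant at its lowest located minimum, by 2.4 kcal/mol.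

The barriers themselves come in the same order of levels. One set of structures, the saddle point and the minima on both sides as optimised at B3LYP-D3(BJ)/def2-SVP, gives a barrier in electronic energy above the reactant at its lowest located minimum in the gas phase of 37.2 kcal/mol at B3LYP-D3(BJ)/def2-SVP, 39.6 kcal/mol at B3LYP/def2-SVP, 37.9 kcal/mol at B3LYP-D3(BJ)/6-31G(d), 40.4 kcal/mol at PBE0-D3(BJ)/def2-SVP and 39.6 kcal/mol at PBE0-D3(BJ)/def2-TZVP.

The same structures also give the energy of the step as a whole. How far does that number differ from level to level? The calculation assigns the step a -5.5 kcal/mol reaction energy in electronic energy between the reactant and the product, each at its lowest located minimum at B3LYP-D3(BJ)/def2-SVP in the gas phase. Next in the same order of levels comes a -5.8 kcal/mol reaction energy in electronic energy between the reactant and the product, each at its lowest located minimum at B3LYP/def2-SVP//B3LYP-D3(BJ)/def2-SVP in the gas phase, followed by a -5.3 kcal/mol reaction energy in electronic energy between the reactant and the product, each at its lowest located minimum at B3LYP-D3(BJ)/6-31G(d)//B3LYP-D3(BJ)/def2-SVP in the gas phase. The last two entries are a -6.0 kcal/mol reaction energy in electronic energy between the reactant and the product, each at its lowest located minimum at PBE0-D3(BJ)/def2-SVP//B3LYP-D3(BJ)/def2-SVP in the gas phase and a -5.4 kcal/mol reaction energy in electronic energy between the reactant and the product, each at its lowest located minimum at PBE0-D3(BJ)/def2-TZVP//B3LYP-D3(BJ)/def2-SVP in the gas phase.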